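The task: trace the step below from its reactant end to its product end, and state where the transition state lies and what barrier the step has.

At the reactant end stand two separate molecules, `C1CC1[C:9]#[N+:8][O-:1]` and `C[C:4]#[C:5]Br`. The first holds a chain of three atoms, C9, N8 and O1. O1 carries a formal negative charge and N8 a formal positive charge, C9 is joined to N8 by a triple bond, and C9 also bears a cyclopropyl ring, a ring of three carbon atoms. The second molecule has a triple bond between C4 and C5; C4 bears a methyl group and C5 a bromine atom. The reaction as drawn is `C1CC1[C:9]#[N+:8][O-:1].C[C:4]#[C:5]Br>>C[c:4]1[o:1][n:8][c:9](C2CC2)[c:5]1Br`. As drawn, from left to right, this step is a 1,3-dipolar cycloaddition of a nitrile oxide to an alkyne.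

Setting the two sides against each other gives the bonds to follow. The product, `C[c:4]1[o:1][n:8][c:9](C2CC2)[c:5]1Br`, holds a ring of five atoms that runs O1, N8, C9, C5, C4. Two bonds form to close this ring: C9-C5 forms and O1-C4 forms. The methyl group stays on C4, the bromine atom stays on C5 and the cyclopropyl ring stays on C9, while N8 and O1 remain joined to each other inside the new ring. Every atom of both molecules is found again in the product, which is drawn with no formal charges.

Two conventions are needed for the answer. Throughout, unless the sentence names something else, read every energy as electronic energy at B3LYP-D3(BJ)/def2-SVP in the gas phase and every barrier as measured from the complex of the two partners. By bond order is meant the Wiberg bond order in the IAO basis, by charge the IAO charge. Along the path the bonds change in one stage.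

Where does the transition state lie? The transition state comes at 23% of the stretch of the path in which the bonds change.

How high does it stand? The climb to it comes out as a 17.1 kcal/mol barrier at B3LYP-D3(BJ)/def2-SVP in the gas phase, in electronic energy, above the complex of the two partners. Right beside it stands a 19.2 kcal/mol barrier at ωB97M-V/def2-TZVP//B3LYP-D3(BJ)/def2-SVP in the gas phase, in electronic energy, above the complex of the two partners.

How far have C9-C5 and O1-C4 got at the transition state? The two forming bonds have made 18% of their change in bond order at the transition state, on average: by that measure (under 40% early, over 60% late) it is early; where it lies on the way, in per cent of the stretch, is another measure.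

Now look at the distance between C9 and C5 and the distance between O1 and C4. At 26% of the stretch of the path in which the bonds change, the electronic energy at B3LYP-D3(BJ)/def2-SVP in the gas phase is 16.9 kcal/mol above the complex of the two partners, with C9-C5 at 2.22 Å (bond order 0.29), O1-C4 at 2.32 Å (0.21).

Then take C9 and C5, and O1 and C4, once more. At 75% of that stretch the energy is -30.1 kcal/mol, with C9-C5 at 1.60 Å (bond order 1.00), O1-C4 at 1.81 Å (0.76). The path goes on beyond the point at 75% of that stretch: the energy there is still 48.6 kcal/mol above the minimum at the product end of the path. The calculation gives a -78.7 kcal/mol reaction energy at B3LYP-D3(BJ)/def2-SVP in the gas phase, in electronic energy, between the minima at the two ends of the path.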